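The ring of atoms in which the bonds change has five members at the saddle point, and the reaction as drawn names them: `C=C[C:1]#[N+:3][O-:2].O=C1C=C(F)C(=O)[CH:4]=[CH:8]1>>C=C[C:1]1=[N:3][O:2][C@H:8]2C(=O)C=C(F)C(=O)[C@@H:4]12`. They are C1, N3 and O2 of the nitrile oxide and C4 and C8 of the quinone.

What do the two partners bring? In the nitrile oxide, C1 carries a vinyl group and is triple-bonded to N3, and N3 is bonded to O2. N3 bears a formal positive charge and O2 a formal negative charge. The quinone is a six-membered carbon ring with two carbonyl groups opposite each other and two ring double bonds. One of these double bonds carries the fluorine, and the other is C4-C8.

Which double bond reacts? The product shows that C4-C8 is the one that takes up the new partner. The fluorine-bearing double bond stands unchanged in the product, as do the vinyl group and both carbonyl groups.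

Which way round does the nitrile oxide add? C1 bonds to C4 and O2 bonds to C8. C4 stands next to the carbonyl carbon that is joined to the fluorine-bearing carbon. C8 stands next to the other carbonyl carbon, which is joined to the ring carbon that carries hydrogen.

What is drawn at the end? The product has no formal charges, and a new ring containing nitrogen and oxygen is fused to the six-membered ring at C4 and C8. Both of these carbons are drawn as stereocentres, each still with its hydrogen.

How high is the saddle point on the way there?

No structure was relaxed in a solvent: each number there rests on single points at the gas-phase geometries and is set against the gas phase; energies are electronic, at B3LYP-D3(BJ)/def2-SVP, the barrier counted from the complex of the two partners; 0.5 kcal/mol or less counts as about the same.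

The calculation finds for this cycloaddition a barrier of 14.0 kcal/mol in the gas phase.

The conductor-like model lowers the barrier by 0.3 kcal/mol in acetonitrile and lowers it by 0.2 kcal/mol in toluene: both count as about the same as in the gas phase.

SMD leaves the barrier unchanged to the tenth of a kcal/mol in acetonitrile and raises it by 0.6 kcal/mol in toluene: the first counts as about the same as in the gas phase.

For toluene SMD leaves the barrier 0.8 kcal/mol above the conductor-like model's, the larger of the two gaps between the models.

By charge is meant the IAO charge.

As drawn, C1 is the carbon bearing the vinyl group, N3 and O2 are the nitrogen and oxygen of the nitrile oxide, and C4 and C8 are the two carbons of the quinone's fluorine-free double bond; C1-C4 and O2-C8 form, C1-N3 drops to a double bond and C4-C8 drops to a single bond.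

At the transition state the labelled atoms bear about as much charge, signs aside, as at the reactant end of the path.

Take 100 steps computed alike whose labelled atoms bear about as much charge, signs aside, at the transition state: acetonitrile in the conductor-like model lowers the barrier in 51 of them, leaves it about the same in 33 and raises it in 16; this step is among the 33 with about the same barrier; in SMD acetonitrile leaves this step's barrier about the same.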